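`C/[CH:9]=[CH:4]/[CH:2]=[CH:5]/Cl.N#C[C:6]#[CH:3]`

Which bonds have to be made and which broken among C9, C3, C5 and C6 in `C/[CH:9]=[CH:4]/[CH:2]=[CH:5]/Cl.N#C[C:6]#[CH:3]>>C[C@@H:9]1[CH:4]=[CH:2][C@H:5](Cl)[C:6](C#N)=[CH:3]1`?

As drawn, from left to right, this step is a Diels-Alder reaction with an alkyne as the dienophile.

C9-C3 and C5-C6 are the new bonds: each forms between two carbon atoms that are unconnected on the left side. No bond between two atoms is broken outright; what goes is multiple-bond character. C9-C4 and C2-C5, double in the open chain, each drops to a single bond. C3-C6, triple in the alkyne, drops to a double bond. C4-C2, single in the open chain, rises to a double bond.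

What are the molecules on the left? One is an open chain of five carbon atoms with two double bonds, both drawn trans. A methyl group stands on C9 and a chlorine atom on C5, at opposite ends of the diene. The other is a short alkyne, with a hydrogen on C3 and a cyano group on C6.

And on the right? There is one molecule, a six-membered ring of carbon atoms that runs C9, C4, C2, C5, C6, C3. C9 and C5 each carry a hydrogen beside their methyl group or chlorine atom, and both are drawn as stereocentres with a defined configuration.

Electronic energies in the gas phase are used throughout; one set of geometries, optimised at B3LYP-D3(BJ)/def2-SVP, serves both levels; reaction energies are differences between the separate, relaxed molecules of the two sides.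

From B3LYP-D3(BJ)/def2-SVP to B3LYP-D3(BJ)/def2-TZVP this step's reaction energy goes from -64.3 kcal/mol to -58.1 kcal/mol: a shift of +6.2 kcal/mol.

Over 121 counted steps of this class, the median shift is +5.7 kcal/mol, with eight of ten between +4.9 kcal/mol and +8.3 kcal/mol; this step, one of those counted, lies inside that span.

On a further step of the class, its reaction energy at B3LYP-D3(BJ)/def2-SVP plus 5.7 kcal/mol stands for the one at B3LYP-D3(BJ)/def2-TZVP, usually to within 2.6 kcal/mol (how far that span reaches from its median); the margin tells how well the one level can stand in for the other in this class, not how accurate either is.

For this step the rule yields -64.3 kcal/mol plus 5.7 kcal/mol, that is -58.6 kcal/mol; the value computed at B3LYP-D3(BJ)/def2-TZVP is -58.1 kcal/mol, 0.5 kcal/mol away, inside the margin.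

How often such an estimate holds was counted on some computed cases of the class; for further cases it may hold less often.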